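The bonds to make and break can be read straight off the labelled scheme: `CC(C)(C)Oc1cc[c:4](-[c:1]2[n:3][o:5][c:2](=O)[o:8]2)o1>>CC(C)(C)Oc1cc[c:4]([N:3]=[C:1]=[O:8])o1.O=[C:2]=[O:5]`.

The step drawn here, read from left to right, is a loss of carbon dioxide from a dioxazolone to an isocyanate (the Lossen type).

One bond has to be made: C4-N3 forms. Three have to be broken: C4-C1 breaks, N3-O5 breaks and C2-O8 breaks. Two further bonds change in order: C1-O8 rises to a double bond, and O5-C2 rises to a double bond.

Now the starting material, `CC(C)(C)Oc1cc[c:4](-[c:1]2[n:3][o:5][c:2](=O)[o:8]2)o1`. It is a furan, a five-membered ring of four carbons and one oxygen, with a substituent on each of the two carbons joined to the ring oxygen. One of these carbons is C4. It bears no hydrogen: its neighbours are the ring oxygen, a ring carbon and C1, and C4-C1 is the link to the dioxazolone. The other carbon carries a tert-butoxy group, attached through its oxygen. That group has no labels and takes no part in the bond changes as drawn.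

The dioxazolone is also a five-membered ring. Going round it, the atoms are C1, N3, O5, C2 and O8, and O8 closes back onto C1. C1 bears the furan. N3 bears no hydrogen, and its two neighbours are C1 and O5. O5 links N3 to C2, and O8 links C2 to C1. C2 also carries a carbonyl oxygen outside the ring; this oxygen has no label.

What is new in the isocyanate `CC(C)(C)Oc1cc[c:4]([N:3]=[C:1]=[O:8])o1` is a nitrogen on the furan: N3 is now bonded to C4, and C1 stands between N3 and a terminal O8 in an open chain of three atoms. The dioxazolone ring is gone. The other product, `O=[C:2]=[O:5]`, is C2 with a double bond to O5 and a double bond to the unlabelled oxygen.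

In this class one molecule passes through the saddle point; level, geometries and harmonic frequencies: B3LYP-D3(BJ)/def2-SVP; an ideal gas, 298.15 K, 1 atm; barriers count from the reactant at its lowest located minimum.

Added here are the changes in zero-point energy and thermal enthalpy and the entropy term, which is minus the temperature times the change in entropy.

A correction of -3.2 kcal/mol leads from 37.8 kcal/mol in electronic energy to 34.6 kcal/mol in free energy.

One molecule keeps its translation and nearly all its rotation: the entropy term alone comes to -1.0 kcal/mol.

Over 233 counted reactions of the class: a median of -4.2 kcal/mol, -4.8 kcal/mol to -3.7 kcal/mol for four in five; here it lies over that range.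

For a further reaction of the class: its electronic barrier less 4.2 kcal/mol, margin 0.6 kcal/mol: enough in at least four of five counted reactions.

37.8 kcal/mol less 4.2 kcal/mol leaves 33.6 kcal/mol; computed: 34.6 kcal/mol; the gap, 1.0 kcal/mol, lies outside the margin.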